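`[RhH2+:3]<-1<-2(<-[CH2:6]=[CH:2]1CN(c1ccncc1)n1cccc1)(<-[OH]C)<-[P:1](C)(C)CCC[P:5]2(C)C`

The organic partner is a terminal alkene, C2-C6, held side-on at Rh3. C2 carries a methylene group leading to a nitrogen atom, and that nitrogen holds a pyridine ring through the ring carbon opposite the pyridine nitrogen and a pyrrole ring through the pyrrole nitrogen. The step is drawn here: `[RhH2+:3]<-1<-2(<-[CH2:6]=[CH:2]1CN(c1ccncc1)n1cccc1)(<-[OH]C)<-[P:1](C)(C)CCC[P:5]2(C)C>>[RhH+:3]<-1(<-[OH]C)([C@H:2](CN(c2ccncc2)n2cccc2)[CH3:6])<-[P:5](CCC[P:1]1(C)C)(C)C`. An arrow in the drawing marks a ligand atom that lends electrons to the metal, and arrows from neighbouring carbons stand for one side-on hold. Rh3 also carries H3 and another hydride, and P1 and P5 sit at the ends of the chelate ring. At the start Rh3 holds bis(dimethylphosphino)propane and methanol. What happens here is a hydride shift from a cationic rhodium dihydride to the end carbon of a bound alkene. The whole is a singly charged cation, computed without a counterion. Both geometries and energies are those of OrbMol v2, a neural network potential. One arrangement of the ligands was computed. This is one step of the cycle, from a complex taken as already formed.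

A blind forecast came first; it saw the drawing, the kind of step and a note on the starting form, and no number. The forecaster read the metal as a trivalent rhodium cation with a weakly held methanol and judged that H3, already in line with the alkene, needed little reorganisation. It reasoned that the donor phosphines kept the metal-hydrogen bond weak and hydridic while the positive charge made the alkene electrophilic, and that both pointed to a low saddle point, early to midway along the path. It sent H3 to the end carbon C6 and kept C2 on the metal, and it weighed the electron-withdrawing carbon-nitrogen bond at the beta position, which strengthened the metal-carbon bond a little, against the bulk of the substituent, which offset part of that gain. It noted that the product centre stayed electron-poor and coordinatively unsaturated, and that an agostic contact from the new methyl group, or a nearby contact from the substituent, recovered part of what was lost. It therefore took the step as moderately downhill, helped by relieved crowding in the gas-phase cation. It also held that Rh3-H3 stretched only modestly at the transition state, with H3 remaining strongly bridged to the metal.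

The alkene starts lined up with the bond from Rh3 to H3, so no turn is in the barrier. OrbMol v2 approximates ωB97M-V/def2-TZVPD, and a small network trained at that level on like steps corrected the electronic energies. Electronic energies include no zero-point energy, and a hydrogen moves in this step. Barriers start from the starting minimum, in gas-phase electronic energy. The path crosses a saddle point 2.4 kcal/mol above the start. The path began from a single starting conformer. For the barrier the guess was 6.0 kcal/mol, 3.6 kcal/mol too high. The step ends 3.9 kcal/mol below its start, which leaves a barrier of 6.3 kcal/mol for the way back. The guess for end minus start, -8.0 kcal/mol, ended up 4.1 kcal/mol too low. In one direction, forward or back, the barrier lies near the method's error.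

In the geometry, C6-H3 forms, and Rh3-H3 and Rh3-C6 pass into an agostic contact. Rh3-H3 goes from 1.57 Å through 1.61 Å at the top to 1.84 Å. The guess for Rh3-H3 in the transition structure, 1.67 Å, lay 0.06 Å too long. Rh3-C6 reads 2.23 Å at the top, against 2.26 Å at the outset and 2.31 Å at the finish. The saddle-point length of C6-H3 is left out, as the method fixes it less well. At the finish C6-H3 stands at 1.18 Å. C2-C6 stands at 1.42 Å at the top, against 1.37 Å at the outset and 1.50 Å at the finish, and at the top Rh3-C2 is 2.17 Å, at the finish 2.07 Å. The angle C2-Rh3-H3 is about 100° at the outset, about 85° at the top and 70° at the finish. Rh3-P5 runs from 2.37 Å through 2.33 Å at the top to 2.23 Å, while Rh3-P1 moves from 2.27 Å at the outset to 2.30 Å at the top and to 2.35 Å at the finish. In the drawn product, C6 is a methyl group and C2 is a secondary alkyl carbon on Rh3, with its substituent unchanged. It is not drawn, but at the end H3 and C6 are still held by Rh3, an agostic contact.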